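How much does the barrier of this step change from one level of theory to another?

Begin with the ring of atoms in which the bonds change, and read it from the reaction as drawn: `Cl/[CH:3]=[CH:2]/[CH:5]=[CH2:1].Fc1c(F)c(F)c(C[CH:6]=[O:7])c(F)c1F>>Fc1c(F)c(F)c(C[C@@H:6]2[CH2:1][CH:5]=[CH:2][C@H:3](Cl)[O:7]2)c(F)c1F`. On the left stand a chain of four carbons, C1, C5, C2 and C3, with chlorine on C3, and an aldehyde whose carbon C6 carries the pentafluorobenzyl group and whose oxygen is O7. At the saddle point the reacting atoms form a ring of six atoms, and the transition state is endo.

The step drawn here, read from left to right, is a hetero-Diels-Alder reaction of a diene with a heterodienophile.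

Now walk around that ring. C1-C6 forms between one end of the chain and the carbon of the aldehyde. C3-O7 forms between the other end of the chain and the oxygen. C5-C2 rises to a double bond. C1-C5 drops to a single bond, as do C2-C3 and C6-O7.

The saddle point and the minima on both sides were optimised at B3LYP-D3(BJ)/def2-SVP, and every other level here is a single point on those geometries. Your question splits into three parts. What does going to each other level do to the barrier? How high is the barrier at each level? And what is the reaction energy at each?

What follows is electronic energy at B3LYP-D3(BJ)/def2-SVP in the gas phase, with each barrier counted from the separated molecules, wherever nothing else is named.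

Take the shifts level by level. To begin with, in electronic energy in the gas phase, the change from B3LYP-D3(BJ)/def2-SVP to PBE0-D3(BJ)/def2-TZVP//B3LYP-D3(BJ)/def2-SVP raises the barrier, counted from the separated molecules, by 2.7 kcal/mol. Next, in electronic energy in the gas phase, the change from B3LYP-D3(BJ)/def2-SVP to ωB97X-D/def2-SVP//B3LYP-D3(BJ)/def2-SVP raises the barrier, counted from the separated molecules, by 3.9 kcal/mol. Then, in electronic energy in the gas phase, the change from B3LYP-D3(BJ)/def2-SVP to ωB97X-D/6-311+G(d,p)//B3LYP-D3(BJ)/def2-SVP raises the barrier, counted from the separated molecules, by 6.2 kcal/mol.

Now the barriers themselves, in the same order, with the geometry's own level at the head of the row. The row opens with a barrier of 15.8 kcal/mol in electronic energy above the separated molecules at B3LYP-D3(BJ)/def2-SVP in the gas phase. Next comes a barrier of 18.5 kcal/mol in electronic energy above the separated molecules at PBE0-D3(BJ)/def2-TZVP//B3LYP-D3(BJ)/def2-SVP in the gas phase. The third entry is a barrier of 19.7 kcal/mol in electronic energy above the separated molecules at ωB97X-D/def2-SVP//B3LYP-D3(BJ)/def2-SVP in the gas phase. The row closes with a barrier of 22.0 kcal/mol in electronic energy above the separated molecules at ωB97X-D/6-311+G(d,p)//B3LYP-D3(BJ)/def2-SVP in the gas phase.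

The other end of the path remains, the product against the two starting molecules, and the order of levels stays as it was. The calculation opens here with a reaction energy that comes to -32.1 kcal/mol in electronic energy between the separate, relaxed molecules of the two sides at B3LYP-D3(BJ)/def2-SVP in the gas phase. Next comes a reaction energy that comes to -33.5 kcal/mol in electronic energy between the separate, relaxed molecules of the two sides at PBE0-D3(BJ)/def2-TZVP//B3LYP-D3(BJ)/def2-SVP in the gas phase. The third entry is a reaction energy that comes to -36.8 kcal/mol in electronic energy between the separate, relaxed molecules of the two sides at ωB97X-D/def2-SVP//B3LYP-D3(BJ)/def2-SVP in the gas phase. The row closes with a reaction energy that comes to -31.8 kcal/mol in electronic energy between the separate, relaxed molecules of the two sides at ωB97X-D/6-311+G(d,p)//B3LYP-D3(BJ)/def2-SVP in the gas phase.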